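Which bonds change in this reaction, and how high is its barrier?

Good question. The drawing settles the first part, so let us read it atom by atom. Here it is: `CC[C:4]#[N+:6][CH2-:7].C/[CH:3]=[CH:9]/C(F)(F)F>>CC[C:4]1=[N:6][CH2:7][C@H:3](C)[C@H:9]1C(F)(F)F`.

On the left stands `[CH2-:7][N+:6]#[C:4]CC`, whose reacting atoms run C4, N6, C7 in a row. C4 carries an ethyl group and is joined to N6 by a triple bond as drawn. N6 bears the formal positive charge. C7 is a methylene end and bears the formal negative charge. Next to it stands `C/[CH:3]=[CH:9]/C(F)(F)F`, an alkene whose two carbons carry different groups. C3 carries a methyl group, C9 carries a trifluoromethyl group, and each of them holds one hydrogen. The drawing has those two groups trans across the double bond.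

On the right stands `CC[C:4]1=[N:6][CH2:7][C@H:3](C)[C@H:9]1C(F)(F)F`, a five-membered ring with one nitrogen in it. The ring runs C4, N6, C7, C3, C9 and back to C4. The ethyl group stays on C4, the methyl group on C3 and the trifluoromethyl group on C9. Two new bonds close it: C4-C9 forms and C7-C3 forms. Each of the two new bonds joins a carbon of the first molecule to a carbon of the second. C9-C3 drops to a single bond, and C4-N6 drops from a triple to a double bond.

As drawn, from left to right, this step is a 1,3-dipolar cycloaddition of a nitrile ylide to an alkene.

Now we follow the step along its path, with two conventions to fix on the way. What follows is electronic energy at B3LYP-D3(BJ)/def2-SVP in the gas phase, with each barrier counted from the complex of the two partners, wherever nothing else is named. Bond orders are Wiberg bond orders in the IAO basis.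

Keep your eye on the distances C4-C9 and C7-C3. The point at 25% of the stretch of the path in which the bonds change has an electronic energy at B3LYP-D3(BJ)/def2-SVP in the gas phase of 5.5 kcal/mol above the complex of the two partners, with 2.59 Å for C4-C9 (bond order 0.12), 2.70 Å for C7-C3 (0.13).

Where does the transition state lie? The transition state comes at 37% of the stretch of the path in which the bonds change.

How high does it stand? The calculation gives a 6.3 kcal/mol barrier at B3LYP-D3(BJ)/def2-SVP in the gas phase, in electronic energy, above the complex of the two partners. Beside that comes a 7.7 kcal/mol barrier at ωB97M-V/def2-TZVP//B3LYP-D3(BJ)/def2-SVP in the gas phase, in electronic energy, above the complex of the two partners.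

Is this transition state early or late? Early or late is judged here by the bond orders: on average the two forming bonds have come 21% of their way at the transition state (early under 40%, late over 60%), which makes it early; the place on the way, in per cent of the stretch, is a second measure. Along the path the bonds change in one stage.

Back to C4-C9 and C7-C3 once more. The point at 49% of the stretch of the path in which the bonds change has an electronic energy at B3LYP-D3(BJ)/def2-SVP in the gas phase of 4.7 kcal/mol above the complex of the two partners, with 2.36 Å for C4-C9 (bond order 0.32), 2.31 Å for C7-C3 (0.39).

The point at 49% of that stretch is not the path's end: its energy stands 70.9 kcal/mol above the minimum at the product end of the path. The step has a reaction energy of -66.2 kcal/mol at B3LYP-D3(BJ)/def2-SVP in the gas phase, in electronic energy, between the minima at the two ends of the path. For steps of this kind the more reliable ωB97M-V/def2-TZVP puts the reaction energy about 8 kcal/mol lower than B3LYP-D3(BJ)/def2-SVP does, which would make it about -74 kcal/mol for this step.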